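`C/[C:4](O)=[CH:8]\[CH:7](N)[NH:2]C`

A: C7 carries a free amino group, the methylamino nitrogen N2 and a hydrogen, and it is joined to C8. C4 carries a methyl group and a hydroxyl group, and it has a double bond to C8. The reaction as drawn is `C/[C:4](O)=[CH:8]\[CH:7](N)[NH:2]C>>C[C:4](O)(/[CH:8]=[CH:7]/N)[NH:2]C`.

B: Which bonds are involved?

A: N2-C4 forms and C7-N2 breaks. C4-C8 drops to a single bond, and C7-C8 rises to a double bond. C4 ends up with the methyl group, the hydroxyl group, N2 and C8 as its four neighbours, and C7 keeps its amino group. At the transition state the reacting atoms form a ring of four atoms.

B: What would one expect from the structures alone?

A: The forecaster reasoned that moving N2 across the three-carbon unit in a single transition state would cost energy. It thought the free amino group on C7 would help push N2 off. It reasoned that the hydroxyl group on C4 would help the new bond at C4. It expected the barrier to stay costly even with this help. The forecaster pictured a heterolytic loosening of C7-N2 with capture at C4 afterwards. It reasoned that C7-N2 would stretch first and that N2-C4 would close afterwards. It expected a region with the nitrogen nearly free, and it expected two stages through one transition state. The forecaster judged reactant and product to be of similar stability, so the transition state should sit midway.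

B: Then let us follow the path. On what terms?

A: What follows is electronic energy at B3LYP-D3(BJ)/def2-SVP in the gas phase wherever nothing else is named, with each barrier counted from the minimum at the reactant end of the path. Likewise, the charges are IAO charges and the bond orders are of Wiberg's kind, in the IAO basis.

B: Where do N2-C4 and C7-N2 stand on the climb?

A: 25% into the stretch of the path in which the bonds change, the electronic energy at B3LYP-D3(BJ)/def2-SVP in the gas phase stands at 45.5 kcal/mol above the minimum at the reactant end of the path; N2-C4 is 2.48 Å long (bond order 0.10), C7-N2 is 2.00 Å long (0.65).

B: Where does the transition state lie?

A: The transition state lies at 49% of the stretch of the path in which the bonds change. On its position, the blind forecast that the transition state would be central holds: judged by how far the bond changes have come, the transition state is central.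

B: How high is that saddle point?

A: The calculation gives a 56.1 kcal/mol barrier in electronic energy above the minimum at the reactant end of the path at B3LYP-D3(BJ)/def2-SVP in the gas phase. Beside it stands a 61.0 kcal/mol barrier in electronic energy above the minimum at the reactant end of the path at ωB97M-V/def2-TZVP//B3LYP-D3(BJ)/def2-SVP in the gas phase. The blind forecast of 37.0 kcal/mol for the barrier in electronic energy above the minimum at the reactant end of the path at B3LYP-D3(BJ)/def2-SVP in the gas phase was 19.1 kcal/mol too low.

B: Do N2-C4 and C7-N2 change together or one after the other?

A: The blind forecast that C7-N2 would change before N2-C4 along the path holds: along the path C7-N2 changes before N2-C4. Counted by progress, C7-N2 is half changed at 37% of the stretch of the path in which the bonds change, and N2-C4 is half changed at 63% of that stretch. At the saddle point itself, the calculation has this: at the transition state, N2-C4 is less advanced than C7-N2. Regarding the course of the path, the blind forecast that the path would run in two stages does not hold: along the path the bonds change in one stage.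

B: What do N2-C4 and C7-N2 look like at the last point of the stretch?

A: 99% into the stretch of the path in which the bonds change, the electronic energy at B3LYP-D3(BJ)/def2-SVP in the gas phase stands at 20.3 kcal/mol above the minimum at the reactant end of the path; N2-C4 is 1.60 Å long (bond order 0.91), C7-N2 is 2.56 Å long (0.03). The point at 99% of that stretch is not the path's end: its energy stands 25.3 kcal/mol above the minimum at the product end of the path. The step has a -5.0 kcal/mol reaction energy in electronic energy between the minima at the two ends of the path at B3LYP-D3(BJ)/def2-SVP in the gas phase. At this level the step is more downhill than the forecaster's guess of similar stability suggested.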